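The frontier orbital energies of the two reacting molecules offer a way into the step `c1csc([C:4]#[N+:6][O-:2])c1.CC(=O)[C:5](C)=[CH2:3]>>CC(=O)[C@:5]1(C)[O:2][N:6]=[C:4](c2cccs2)[CH2:3]1`. Partner A is `[O-:2][N+:6]#[C:4]c1cccs1`, which bears O2, C4 and N6, and partner B is `[CH2:3]=[C:5](C)C(C)=O`, which bears C3 and C5. The step drawn here, read from left to right, is a 1,3-dipolar cycloaddition of a nitrile oxide to an alkene. The calculation places the HOMO of partner A at -6.3 eV at B3LYP-D3(BJ)/def2-SVP and the LUMO of partner A at -1.7 eV at B3LYP-D3(BJ)/def2-SVP. Across from them stand the HOMO of partner B at -6.8 eV at B3LYP-D3(BJ)/def2-SVP and the LUMO of partner B at -1.5 eV at B3LYP-D3(BJ)/def2-SVP. Which pairing of a filled with an empty orbital lies closer in energy? The gap from the HOMO of partner B to the LUMO of partner A at B3LYP-D3(BJ)/def2-SVP, 5.1 eV, is larger than the gap from the HOMO of partner A to the LUMO of partner B at B3LYP-D3(BJ)/def2-SVP, 4.8 eV.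

The drawn structures then define the task. C4 carries the thiophene ring and is triply bonded to N6, which bears O2. C3 is a methylene end, doubly bonded to C5, and C5 carries a methyl group and an acetyl group. Two bonds form, C4-C3 and O2-C5, while C3-C5 drops to a single bond and C4-N6 drops to a double bond. The product ring has five atoms. Do the two new bonds advance in step, and how far has each come at the saddle point? Does charge pass between the molecules on the way there?

The saddle point, with a single imaginary frequency of 381i cm-1, shows 2.18 Å for C4-C3 and 2.45 Å for O2-C5 at the transition state. Beside these stand a C4-C3 distance of 1.51 Å at the product end of the path and an O2-C5 distance of 1.45 Å. To measure progress, note that by bond order is meant the Wiberg bond order in the IAO basis, by charge the IAO charge, at B3LYP-D3(BJ)/def2-SVP. C4-C3 stands at 31% of its change in bond order at the transition state, and O2-C5 stands at 17% of its change in bond order. Along the path O2-C5 lags behind C4-C3, and the path has a single stage. The drawn double bond between C3 and C5 shows a bond order of 1.60 for C3-C5 at the transition state. The saddle point is early. On the question of charge, the calculation finds a net charge of 0.00 e on partner A at the transition state and a net charge of 0.00 e on partner B at the transition state.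

How high is the climb to this point? For the energies that come next, unless something else is named, barriers are counted from the separated molecules and given in electronic energy, in the gas phase, at ωB97M-V/def2-TZVP//B3LYP-D3(BJ)/def2-SVP. The step requires a barrier of 10.5 kcal/mol at ωB97M-V/def2-TZVP//B3LYP-D3(BJ)/def2-SVP in the gas phase, in electronic energy, above the separated molecules. What does each molecule pay to bend into shape? The electronic distortion energy of partner A at B3LYP-D3(BJ)/def2-SVP in the gas phase, 16.2 kcal/mol, is larger than that of partner B, 5.0 kcal/mol. On the interaction side of the ledger, the 16.2 kcal/mol of electronic energy to distort partner A, the 5.0 kcal/mol of electronic energy to distort partner B and the electronic interaction energy of -15.6 kcal/mol between them add up to the barrier of 5.6 kcal/mol in electronic energy above the separated molecules at B3LYP-D3(BJ)/def2-SVP in the gas phase. Where does the step end? Its end point lies at a reaction energy of -52.4 kcal/mol at ωB97M-V/def2-TZVP//B3LYP-D3(BJ)/def2-SVP in the gas phase, in electronic energy, between the separate, relaxed molecules of the two sides.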